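`CC[O-:7].C[N+:8](C)(C)[CH3:6]`

I read a scheme like this the way I read any other: what is attached to what, then what it costs. One bond has to be made and one has to be broken: O7-C6 forms and C6-N8 breaks in `CC[O-:7].C[N+:8](C)(C)[CH3:6]>>CC[O:7][CH3:6].C[N:8](C)C`. On the left stands the anion `CC[O-:7]`, with two carbons in a chain and the negative charge on O7. Beside it stands the cation `C[N+:8](C)(C)[CH3:6]`: N8 carries four methyl groups and the positive charge, and C6 is one of those four methyl groups. The three other methyl groups stay on N8 from start to finish, and the ethyl part stays on O7. The whole change therefore sits on C6, which leaves N8 and ends up on O7. On the right stand `CC[O:7][CH3:6]`, where O7 now holds C6, and `C[N:8](C)C`, where N8 holds three methyl groups. Both products carry no formal charge, so a plus and a minus go in and two neutral molecules come out.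

The step drawn here, read from left to right, is a bimolecular nucleophilic substitution at an onium salt by an anion. The path has a single stage.

What I want from a computed result is plain: where the top of the climb lies, what it costs, and what the step gives back. Two conventions come next. Unless something else is named, an energy here is an electronic energy at B3LYP-D3(BJ)/ma-def2-SVP (with p functions on hydrogen) in a conductor-like polarizable continuum model of acetonitrile and a barrier is counted from the complex of the two partners; the geometries were optimised in that medium too. Bond orders are Wiberg bond orders in the IAO basis.

Look at the three reacting atoms O7, C6 and N8: once 3% of the stretch of the path in which the bonds change lies behind, the electronic energy at B3LYP-D3(BJ)/ma-def2-SVP (with p functions on hydrogen) in a conductor-like polarizable continuum model of acetonitrile has come to 9.0 kcal/mol above the complex of the two partners; O7-C6 measures 2.38 Å (bond order 0.07), C6-N8 measures 1.55 Å (0.86). Keep your eye on C6 along the way.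

Where does the transition state lie? The transition state lies at 42% of the stretch of the path in which the bonds change. How far have O7-C6 and C6-N8 changed there, taken as a pair? The two forming and breaking bonds have made 42% of their change in bond order at the transition state, on average: by that measure (under 40% early, over 60% late) it is central; where it lies on the way, in per cent of the stretch, is another measure. How high is the top of the climb? The calculation finds a 20.6 kcal/mol barrier at B3LYP-D3(BJ)/ma-def2-SVP (with p functions on hydrogen) in a conductor-like polarizable continuum model of acetonitrile, in electronic energy, above the complex of the two partners. A second figure for the same climb is a 23.0 kcal/mol barrier at ωB97M-V/def2-TZVP//B3LYP-D3(BJ)/ma-def2-SVP (with p functions on hydrogen) in a conductor-like polarizable continuum model of acetonitrile, in electronic energy, above the complex of the two partners.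

Now look again at O7-C6 and C6-N8: once 95% of the stretch of the path in which the bonds change lies behind, the electronic energy at B3LYP-D3(BJ)/ma-def2-SVP (with p functions on hydrogen) in a conductor-like polarizable continuum model of acetonitrile has come to 5.7 kcal/mol below the complex of the two partners; O7-C6 measures 1.49 Å (bond order 0.89), C6-N8 measures 2.40 Å (0.05). At 95% of that stretch the path is not yet at its end: the energy there lies 10.9 kcal/mol above the minimum at the product end of the path. The step comes out with a -16.6 kcal/mol reaction energy at B3LYP-D3(BJ)/ma-def2-SVP (with p functions on hydrogen) in a conductor-like polarizable continuum model of acetonitrile, in electronic energy, between the minima at the two ends of the path.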